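`COC[C:1](COC)=[S+:4][O-:6].C[C:8]#[C:7]Br`

I start with what is drawn. C1 carries two methoxymethyl arms and a double bond to S4. S4 carries O6. In the other molecule, C8 carries a methyl group and C7 carries a bromine. I write the step down: `COC[C:1](COC)=[S+:4][O-:6].C[C:8]#[C:7]Br>>COC[C:1]1(COC)[S:4][O:6][C:8](C)=[C:7]1Br`.

As drawn, from left to right, this step is a 1,3-dipolar cycloaddition of a sulfine (a thiocarbonyl oxide) to an alkyne.

Now I commit to the bonds. C1-C7 forms and O6-C8 forms, so a ring closes through S4. The product ring has five atoms: C1, S4, O6, C8 and C7. C1-S4 drops to a single bond. C7-C8 drops to a double bond.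

How hard should this be? The forecaster judged the carbon end of the sulfine shielded by the two arms. The forecaster reasoned that the alkyne carried no strong acceptor. The forecaster reasoned that bending the alkyne and pyramidalising C1 would add distortion cost. It concluded that these costs would push the barrier up.

And the energy of the whole step? The forecaster reasoned that the second pi bond of an alkyne was weak, and it expected the new sigma bonds to pay well. It thought that a weak sulfur-oxygen link and the quaternary C1 would give part of that energy back.

I need numbers now. Energies are given in electronic energy at ωB97M-V/def2-TZVP//B3LYP-D3(BJ)/def2-SVP in the gas phase, unless something else is named, and a barrier is counted from the separated molecules. With the saddle point and the minima on both sides kept as optimised at B3LYP-D3(BJ)/def2-SVP, the barrier in electronic energy above the separated molecules in the gas phase comes to 7.8 kcal/mol at B3LYP-D3(BJ)/def2-SVP, 11.8 kcal/mol at M06-2X/6-31G(d), 16.2 kcal/mol at PBE0-D3(BJ)/def2-TZVP and 18.5 kcal/mol at ωB97M-V/def2-TZVP. The last value is the one I carry forward. As to the climb, the blind forecast of 22.0 kcal/mol for the barrier in electronic energy above the separated molecules at ωB97M-V/def2-TZVP//B3LYP-D3(BJ)/def2-SVP in the gas phase was 3.5 kcal/mol too high.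

Next I look at what the change of method does. Set against B3LYP-D3(BJ)/def2-SVP, M06-2X/6-31G(d)//B3LYP-D3(BJ)/def2-SVP raises the barrier, counted from the separated molecules, by 4.0 kcal/mol, both in electronic energy in the gas phase. Set against B3LYP-D3(BJ)/def2-SVP, PBE0-D3(BJ)/def2-TZVP//B3LYP-D3(BJ)/def2-SVP raises the barrier, counted from the separated molecules, by 8.4 kcal/mol, both in electronic energy in the gas phase.

Now I follow the step to its end. The path ends with a -50.7 kcal/mol reaction energy in electronic energy between the minima at the two ends of the path at ωB97M-V/def2-TZVP//B3LYP-D3(BJ)/def2-SVP in the gas phase. The geometry's own method gives a -58.0 kcal/mol reaction energy in electronic energy between the minima at the two ends of the path at B3LYP-D3(BJ)/def2-SVP in the gas phase. The calculation also has a -59.7 kcal/mol reaction energy in electronic energy between the separate, relaxed molecules of the two sides at ωB97M-V/def2-TZVP//B3LYP-D3(BJ)/def2-SVP in the gas phase. The blind forecast of -31.0 kcal/mol for the reaction energy in electronic energy between the separate, relaxed molecules of the two sides at ωB97M-V/def2-TZVP//B3LYP-D3(BJ)/def2-SVP in the gas phase was 28.7 kcal/mol too high.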